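How high is the barrier here? Turn to the drawing: `[CH2:3]1[C:5]([CH2:6][CH2:4][N:8](Cc2ccccc2)[CH2:7]1)([NH:1]C(c1ccc(cc1)C#Cc1ccccc1)=O)[C:2](NO)=O`. The neural network potential OrbMol v2 yielded both geometries and energies. Read the ring as C3-C7-N8-C4-C6-C5, with a bond from C5 back to C3; N8 carries a benzyl group, and C5 carries both the amide nitrogen N1 and the hydroxamic carbon C2. The step is a piperidine ring moving out of its chair. In the chair, N1 on C5 is axial and C2 on C5 is equatorial. The path starts from this chair, which need not be the lower one.

The forecaster began from the cyclohexane path, treating this saturated amine ring as its relative, with a chair that had to cross a strongly eclipsed half-chair region before it settled into a twist-boat. It reasoned that N8 softened that path a little, for the bonds there carried fewer eclipsing hydrogens and the nitrogen's lone pair and inversion added flexibility. The benzyl group on N8 was taken for a spectator, staying roughly equatorial and adding some drag. The main disturbance was placed at the fully substituted C5, where the axial N1 met gauche contacts and axial hydrogens across the ring, and the forecaster judged that leaving the chair released part of this strain and eased both the barrier and the end energy. Yet the geminal pair also resisted torsion at C5, and eclipsing could pass through its bulky groups, so the barrier was thought to fall only a little. The hydrogen bond from the amide hydrogen to the hydroxamic carbonyl was expected to survive, and in the twist-boat the hydroxamic group might reach the lone pair on N8 for some extra stabilisation. The forecaster therefore settled on a barrier slightly below the parent value and a twist-boat a little less unfavourable than usual.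

What did the calculation find? A chair stands at the start and a twist-boat at the end. The potential was built to copy ωB97M-V in def2-TZVPD. What does the ring do along the way? The ring's puckering amplitude moves from 0.53 Å through 0.53 Å at the saddle point to 0.79 Å. The total of the bond angles around N8 moves from about 345° through 347° in the transition state to about 340°. Now return to the opening question. Barriers count from the starting minimum, in gas-phase electronic energy. You find a climb of 11.9 kcal/mol to the saddle point. One initial conformer stands behind the barrier. On the barrier the forecaster said 9.5 kcal/mol, which is 2.4 kcal/mol too low. The step ends 3.4 kcal/mol above its start. The guess for end minus start, 4.5 kcal/mol, ended up 1.1 kcal/mol too high. The twist-boat needs 8.5 kcal/mol for the reverse step. The step ends before the other chair, which was not computed.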